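`[cH:11]1[cH:3][n:6][n:2][cH:4][n:10]1.C[Se][CH:8]=[CH2:5]`

Look for C3-C8 and C4-C5, the two bonds to be made, in the labelled reaction `[cH:11]1[cH:3][n:6][n:2][cH:4][n:10]1.C[Se][CH:8]=[CH2:5]>>C[Se][C@H:8]1[C@H:3]2[CH:11]=[N:10][C@H:4]([N:2]=[N:6]2)[CH2:5]1`. The step drawn here, read from left to right, is a Diels-Alder reaction of an azine with an alkene. The azine is `[cH:11]1[cH:3][n:6][n:2][cH:4][n:10]1`, a six-membered ring of three nitrogens and three carbons. N6 and N2 stand next to each other, C4 stands between N2 and N10, and the neighbouring carbons C3 and C11 complete the ring from N6 round to N10. Each of the three ring carbons carries one hydrogen and no other group. The alkene is `[CH2:5]=[CH:8][Se]C`, methyl vinyl selenide. C8 is the alkene carbon that bears the selenium, with its methyl group, and one hydrogen; C5 is the methylene end, with two hydrogens.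

The azine reacts through C3 and C4, which have two ring atoms between them on either side. The alkene reacts through both of its carbons. C3 bonds to C8 and C4 bonds to C5, so the selenium-bearing carbon ends up on C3 and the methylene end on C4. No bond has to break outright. C8-C5 drops to a single bond. In the azine ring, C3-N6, N2-C4, C11-C3 and C4-N10 drop to single bonds, while N6-N2 and C11-N10 each rise to a double bond. The product `C[Se][C@@H:8]1[CH2:5][C@@H:4]2[N:10]=[CH:11][C@H:3]1[N:6]=[N:2]2` is a bicycle with C3 and C4 as its bridgeheads, each bearing one hydrogen and three ring bonds. Three bridges of two atoms link them: C8-C5, with the selenium on C8; N6-N2, now a double bond; and C11-N10, also a double bond.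

Geometries from B3LYP-D3(BJ)/def2-SVP; on them electronic energies in the gas phase, barriers from the separated molecules. +0.3 kcal/mol: by so much this step's barrier moves from M06-2X/def2-TZVP, 19.8 kcal/mol, to ωB97M-V/def2-TZVP, 20.1 kcal/mol. In its class, 221 steps computed alike, the same change comes to +0.3 kcal/mol in the median and to between -0.1 kcal/mol and +0.6 kcal/mol in eight of ten: this step lies inside that span. The class's median move, +0.3 kcal/mol, is small: what counts on a next step of this class computed alike is the allowance: the barrier at M06-2X/def2-TZVP with the median added came within 0.4 kcal/mol of the barrier at ωB97M-V/def2-TZVP in eight of ten or more of these steps. On this step itself 19.8 kcal/mol with the median added gives 20.1 kcal/mol, 0.0 kcal/mol from the 20.1 kcal/mol at ωB97M-V/def2-TZVP: within that allowance.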